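`Cl[C:7]#[N+:5][O-:4].COC(=O)[C:6]#[C:2]C(F)(F)F`

On the left, a chlorine sits on C7 of `Cl[C:7]#[N+:5][O-:4]`, and the alkyne `COC(=O)[C:6]#[C:2]C(F)(F)F` carries a methyl ester group on C6 and a trifluoromethyl group on C2. On the right stands `COC(=O)[c:6]1[c:7](Cl)[n:5][o:4][c:2]1C(F)(F)F`. As drawn, from left to right, this step is a 1,3-dipolar cycloaddition of a nitrile oxide to an alkyne.

In the nitrile oxide, C7 is tied to N5 by a triple bond and N5 to O4 by a single bond, with a formal plus charge on N5 and a formal minus charge on O4. In the alkyne, C6 and C2 share the triple bond. The product is an isoxazole, a ring of five atoms that runs O4, N5, C7, C6, C2 and back to O4. Two bonds form and none breaks outright. The new bond C7-C6 ties the chlorine-bearing carbon to the ester-bearing alkyne carbon, and the new bond O4-C2 ties the oxygen to the carbon with the trifluoromethyl group. The triple bonds C7-N5 and C6-C2 stand as ring bonds on the right, and the formal charges on N5 and O4 are gone. Every atom of both molecules ends up in the product, with no by-product drawn.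

The geometries come from B3LYP-D3(BJ)/def2-SVP and stay the same at both levels; all energies are electronic energies in the gas phase; reaction energies are differences between the separate, relaxed molecules of the two sides. For this step the calculation gives a reaction energy of -93.1 kcal/mol at B3LYP-D3(BJ)/def2-SVP and of -97.5 kcal/mol at ωB97M-V/def2-TZVP; that is a shift of -4.4 kcal/mol. In this class, with 231 steps counted, shifts run from -4.5 kcal/mol to -2.6 kcal/mol in eight cases of ten, with a median of -3.5 kcal/mol; this step, one of those counted, lies inside that span. For a further step of this class, take 3.5 kcal/mol off the value at B3LYP-D3(BJ)/def2-SVP, and the result estimates its reaction energy at ωB97M-V/def2-TZVP, give or take 1.0 kcal/mol, as far as that span reaches from the median; such a margin covers the move from one level to the other and says nothing of the error left at the second. Applied to this step, the rule turns -93.1 kcal/mol into -96.6 kcal/mol (less 3.5 kcal/mol); at ωB97M-V/def2-TZVP the calculation gives -97.5 kcal/mol; the difference, 0.9 kcal/mol, is inside the margin.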